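`C/[CH:5]=[CH:6]/[CH:7]=[CH:3]/Cl.CCC[CH:2]=[O:8]`

How high is the barrier of this step, and how far does that number differ from one level of theory to another?

The ring of atoms in which the bonds change runs C5, C6, C7, C3, O8, C2 and back to C5; at the saddle point of `C/[CH:5]=[CH:6]/[CH:7]=[CH:3]/Cl.CCC[CH:2]=[O:8]>>CCC[C@H:2]1[C@H:5](C)[CH:6]=[CH:7][C@H:3](Cl)[O:8]1` these reacting atoms form a ring of six atoms. As drawn, from left to right, this step is a hetero-Diels-Alder reaction of a diene with a heterodienophile. Read the drawing with me. C3 carries the chlorine, C5 the methyl group and C2 the propyl group. Two bonds form, C5-C2 and C3-O8. C2-O8 drops to a single bond, C5-C6 and C7-C3 drop to single bonds, and C6-C7 rises to a double bond. Taking the propyl group as the reference, the saddle point is exo.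

The saddle point and the minima on both sides were optimised at B3LYP-D3(BJ)/def2-SVP, and each other level below is a single point on those geometries. As our starting convention, here the level is B3LYP-D3(BJ)/def2-SVP in the gas phase, energies are told in electronic energy and a barrier is measured from the separated molecules, save where something else is named. So we have three questions to work through. How high does the saddle point stand above the two molecules? How much energy separates the two sides of the reaction? And what do these numbers become at each other level?

For the climb to the saddle point, the calculation finds a barrier that comes to 23.6 kcal/mol in electronic energy above the separated molecules at B3LYP-D3(BJ)/def2-SVP in the gas phase. The whole step carries a reaction energy that comes to -29.4 kcal/mol in electronic energy between the separate, relaxed molecules of the two sides at B3LYP-D3(BJ)/def2-SVP in the gas phase.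

Now take the levels one at a time, beginning with the one that keeps the basis set of the geometry's own level. This single point yields a barrier that comes to 33.1 kcal/mol in electronic energy above the separated molecules at B3LYP/def2-SVP//B3LYP-D3(BJ)/def2-SVP in the gas phase. Put as a shift, from B3LYP-D3(BJ)/def2-SVP to B3LYP/def2-SVP//B3LYP-D3(BJ)/def2-SVP the barrier, counted from the separated molecules, rises by 9.5 kcal/mol; both barriers are in electronic energy in the gas phase. For the whole step it has a reaction energy that comes to -20.9 kcal/mol in electronic energy between the separate, relaxed molecules of the two sides at B3LYP/def2-SVP//B3LYP-D3(BJ)/def2-SVP in the gas phase.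

What comes from the next name, PBE0-D3(BJ)/def2-TZVP? Here the step shows a barrier that comes to 24.7 kcal/mol in electronic energy above the separated molecules at PBE0-D3(BJ)/def2-TZVP//B3LYP-D3(BJ)/def2-SVP in the gas phase. Its two sides are separated by a reaction energy that comes to -31.5 kcal/mol in electronic energy between the separate, relaxed molecules of the two sides at PBE0-D3(BJ)/def2-TZVP//B3LYP-D3(BJ)/def2-SVP in the gas phase.

Then we turn to M06-2X/6-31G(d). This single point yields a barrier that comes to 25.9 kcal/mol in electronic energy above the separated molecules at M06-2X/6-31G(d)//B3LYP-D3(BJ)/def2-SVP in the gas phase. As a shift, from B3LYP-D3(BJ)/def2-SVP to M06-2X/6-31G(d)//B3LYP-D3(BJ)/def2-SVP the barrier, counted from the separated molecules, rises by 2.3 kcal/mol; both barriers are in electronic energy in the gas phase. The step as a whole carries a reaction energy that comes to -35.5 kcal/mol in electronic energy between the separate, relaxed molecules of the two sides at M06-2X/6-31G(d)//B3LYP-D3(BJ)/def2-SVP in the gas phase.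

One name remains, ωB97M-V/def2-TZVP. Here we meet a barrier that comes to 28.8 kcal/mol in electronic energy above the separated molecules at ωB97M-V/def2-TZVP//B3LYP-D3(BJ)/def2-SVP in the gas phase. As a shift, from B3LYP-D3(BJ)/def2-SVP to ωB97M-V/def2-TZVP//B3LYP-D3(BJ)/def2-SVP the barrier, counted from the separated molecules, rises by 5.2 kcal/mol; both barriers are in electronic energy in the gas phase. The whole step comes with a reaction energy that comes to -30.4 kcal/mol in electronic energy between the separate, relaxed molecules of the two sides at ωB97M-V/def2-TZVP//B3LYP-D3(BJ)/def2-SVP in the gas phase.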